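How high is the barrier for joining the furan to the alkene of the substrate?

The step as drawn is `c1cccc(c1Sc1cc(c(/[CH:6]=[CH:5]/C(=O)N2CCC(CC2)C(=O)O)cc1Cl)Cl)OC.[cH:4]1o[cH:3][cH:9][cH:7]1>>COc1c(cccc1)Sc1c(cc([C@H:6]2[C@H:5](C(=O)N3CCC(C(=O)O)CC3)[C@H:3]3O[C@@H:4]2[CH:7]=[CH:9]3)c(c1)Cl)Cl`. This is a Diels-Alder reaction.

Which bonds have to form? C6-C4 forms and C5-C3 forms. These new bonds tie the alkene carbons C6 and C5 to C4 and C3, the furan carbons that flank the ring oxygen. In the product that oxygen bridges C3 and C4.

Which other bonds change in the drawn structures? C6-C5 turns into a single bond. In the furan ring, C4-C7 and C9-C3 each drop to a single bond, and C7-C9 becomes double.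

What sits on the reacting atoms? C6 carries an aryl ring with two chlorines, one of them on the ring carbon next to the one bonded to C6, and that ring is linked through sulfur to a methoxyphenyl ring. C5 carries an amide carbonyl whose nitrogen belongs to a saturated ring bearing a carboxylic acid group. C3 and C4 each carry one hydrogen, and so do C6 and C5. The two alkene carbons differ in their groups, and the two furan carbons do not. Behind both geometries and energies stands OrbMol v2 (a neural network potential). The potential was trained to match ωB97M-V/def2-TZVPD. Geometries and energies both include a correction from a small network taught on like steps at the potential's target DFT level.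

Does the transition state treat the two new bonds alike? C5-C3 at the transition state, 2.15 Å, is longer than C6-C4, 2.05 Å. The product has C6-C4 of length 1.57 Å at the product end of the path and C5-C3 at 1.57 Å at the product end of the path.

How much of each bond is present at the saddle point? GFN2-xTB provided charges and Wiberg bond orders. The new bonds appear as C6-C4 with a bond order of 0.40 in the transition state and C5-C3 with a bond order of 0.36.

And the bonds of the two reactants? The alkene bond appears as C6-C5 with a bond order of 1.39 at the saddle. The furan ring has C4-C7 with a bond order of 1.29, C7-C9 with a bond order of 1.57 and C9-C3 with a bond order of 1.30.

Which partner gives electrons? In the calculation, the furan has given up electron density at the saddle point, and the substrate has taken up electron density at the saddle point.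

Now the energy. Counting starts at the separate molecules, in gas-phase electronic energy. This step has a 20.2 kcal/mol barrier. One starting conformer lies behind the barrier.

What separates the two sides of the step? The calculation arrives at an energy change of -9.2 kcal/mol between the separated, relaxed molecules of the two sides. The carbonyl group on the alkene lies under the diene (endo), and the other approach is not told here.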